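`COCCCNc1cc(-n2nc(C)c3c2[CH2:2][N:1]([C:5]([CH2:3][CH3:4])=[O:6])[CH2:7]C3=O)ccc1C(N)=O`

Next to the moving part we find O6 and an ethyl group on C5, and two ring methylenes, C2 and C7, on N1. Here is the whole molecule: `COCCCNc1cc(-n2nc(C)c3c2[CH2:2][N:1]([C:5]([CH2:3][CH3:4])=[O:6])[CH2:7]C3=O)ccc1C(N)=O` The moving part is C5-N1, and N1 sits in a six-membered ring fused to a pyrazole. C2 hangs on a pyrazole carbon beside the nitrogen that carries the aryl group, and C7 hangs on the ketone carbon of the same ring. No bond forms or breaks: this is a turn around the bond from carbon to nitrogen of a tertiary amide. We hold the ring still on the board and swing the propanoyl group about C5-N1. The structures and energies were taken from a neural network potential, OrbMol v2. Before we open those numbers, we retell the forecast made from the drawing alone.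

The forecaster began from the amide on the ring nitrogen and reasoned that rotation would break the overlap between the nitrogen lone pair and the carbonyl. Both ring methylenes seemed mildly electron-withdrawing, C7 especially, and that weaker donation from nitrogen pointed to a barrier under that of a simple dialkyl amide. The ethyl group and the ring methylenes also seemed to add some strain to the first minimum, relieved on twisting, which pushed the same way. With a methylene on each side of N1, the forecaster took the two minima as almost equal in energy. The first minimum appeared to gain from an amide dipole lying roughly antiparallel to the ring ketone dipole, with the ethyl group on the less crowded C7 side. The second minimum offered O6 contact with the more acidic hydrogens on C7, but it aligned the dipoles less well and moved the ethyl group toward C2, and the forecaster placed it a little higher. At the saddle point the forecaster pictured C5-N1 losing its partial double-bond character and stretching, with N1 pyramidalised.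

Now we open the calculation. Gas-phase electronic energy is meant, measured from the starting form. The profile begins with a climb of 13.4 kcal/mol to the saddle point. The barrier is that of one initial conformer. The guess for the barrier, 16.0 kcal/mol, came out 2.6 kcal/mol too high. The profile also holds a return barrier of 12.1 kcal/mol. Counted from the start, the final form is 1.3 kcal/mol higher. On end minus start the forecaster said 0.3 kcal/mol, which is 1.0 kcal/mol too low. The potential aims to copy ωB97M-V with def2-TZVPD.

Next we walk the atoms along the path. In the first minimum C2 stands on the side of O6, and in the second minimum C7 does. At the transition state the dihedral angle O6-C5-N1-C7 comes to 61°; it is about 180° in the first minimum and about 5° in the second minimum. The dihedral angle O6-C5-N1-C2 goes from about -5° in the first minimum to -64° at the transition state and to about 180° in the second minimum. At the saddle point both groups on N1 lean toward O6, one on each face of the carbonyl plane. Then the ruler comes out. C5-N1 goes from 1.37 Å in the first minimum to 1.45 Å in the transition structure and to 1.38 Å in the second minimum. The guess of 1.44 Å for the axis at the saddle point ended up 0.01 Å too short. The sum of the three bond angles at N1 reads about 330° at the saddle point, against 359° in the first minimum and 360° in the second minimum. At the saddle point C5-O6 is 1.20 Å; it is 1.22 Å in the first minimum and 1.22 Å in the second minimum. C5-C3 passes from 1.51 Å in the first minimum to 1.50 Å in the transition structure and to 1.52 Å in the second minimum. The ethyl group joins in as well. A turn about C3-C5 comes with the motion, and the torsion C4-C3-C5-O6 reads 1° in the transition state, against about -95° in the first minimum and about 100° in the second minimum. We mark one last line on the board. Only one of the two ways over the top was calculated.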